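In `N#C[C:3]#[N+:4][O-:9].O=C[C:2](F)=[CH2:7]>>N#C[C:3]1=[N:4][O:9][CH2:7][C@:2]1(F)C=O` the bonds that have to be made are C3-C2 and O9-C7. Both close in the same step. Drawn bonds are given up at two other places: C3-N4 drops to a double bond and C2-C7 drops to a single bond. N4-O9 is drawn single on both sides of the arrow. One partner is a nitrile oxide. Its chain runs from the cyano group through C3 and N4 to O9. C3 has two neighbours, the cyano carbon and N4, and O9 has N4 as its one neighbour. N4 is drawn with a positive formal charge and O9 with a negative one. C3 and O9 are the two ends of this three-atom unit, and these ends receive the new bonds. The other partner is an alkene. C2 carries a fluorine atom and an aldehyde group, and C7 is the methylene end. The pairing as drawn joins the carbon end of the nitrile oxide to C2, the substituted alkene carbon, and its oxygen end to C7. Reading round the product from C3 gives N4, O9, C7, C2 and back to C3, a ring of five atoms. The cyano group stands on C3 outside this ring, and the formal charges are gone. C2 ends up with four different neighbours: fluorine, the aldehyde carbon, C3 and C7. It is therefore a stereocentre, and the product is drawn as one of its two mirror forms. The cyano group and the aldehyde group come through the step with their own bonds as drawn. At the transition state the reacting atoms form a ring of five atoms, and the aldehyde's carbonyl group is s-cis to the reacting C2-C7 double bond. How high is the barrier to reach it?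

No structure was relaxed in a solvent: each number there rests on single points at the gas-phase geometries and is set against the gas phase; energies are electronic, at B3LYP-D3(BJ)/def2-SVP, the barrier counted from the complex of the two partners; 0.5 kcal/mol or less counts as about the same. The calculation gives a barrier of 17.5 kcal/mol in the gas phase for this step. The conductor-like model raises the barrier by 0.2 kcal/mol in acetonitrile and raises it by 0.1 kcal/mol in toluene: both count as about the same as in the gas phase. SMD lowers the barrier by 0.2 kcal/mol in acetonitrile and raises it by 0.2 kcal/mol in toluene: both count as about the same as in the gas phase. The conductor-like model and SMD lie within 0.5 kcal/mol of each other in the barrier, for each solvent. By charge is meant the IAO charge. The labelled atoms are C3, N4 and O9 of the nitrile oxide and C2 and C7 of the alkene; at them C3-C2 and O9-C7 form, C3-N4 drops to a double bond and C2-C7 drops to a single bond. The labelled atoms bear 0.24 e less charge, whatever its sign, at the transition state than at the reactant end of the path. Take 100 steps computed alike whose labelled atoms bear over 0.10 e less charge, signs aside, at the transition state: acetonitrile in the conductor-like model lowers the barrier in 31 of them, leaves it about the same in 35 and raises it in 34; this step is among the 35 with about the same barrier; in SMD acetonitrile leaves this step's barrier about the same.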